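Before anything else, look at the structures as drawn. The alkene `O=[N+]([O-])/[CH:9]=[CH:2]/C(F)(F)F` carries a nitro group on C9 and a trifluoromethyl group on C2. Its partner `[CH2:8]=[N+:3]([O-:7])CC` has a methylene end, C8, and an oxygen, O7, both bonded to N3, and N3 bears an ethyl group. What happens when these two meet? Here is the reaction: `CC[N+:3](=[CH2:8])[O-:7].O=[N+]([O-])/[CH:9]=[CH:2]/C(F)(F)F>>CC[N:3]1[CH2:8][C@@H:9]([N+](=O)[O-])[C@H:2](C(F)(F)F)[O:7]1`. You can read it straight off the drawing: C8-C9 forms, O7-C2 forms, and the product has a five-membered ring. C8-N3 drops to a single bond, and so does C9-C2.

Now make the one change. The second member swaps the ethyl group on N3 for a (methoxycarbonyl)methyl group: `[CH2:8]=[N+:3]([O-:7])CC(=O)OC`. Where does that change sit? Neither forming bond touches N3, but N3 stands right next to both C8 and O7.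

What would you predict from the drawings alone? Here is how a blind forecaster went about it. The forecaster reasoned that this alkene is very electron-poor and that the nitrone acts as the electron-rich partner. Anything that drains density from the dipole should raise the barrier. An ethyl group should leave the dipole at its natural donor strength. The forecaster expected the ester to pull density from the nitrogen region and weaken the dipole as a donor. The forecaster judged that the methylene would insulate the ester and keep the penalty moderate. The forecaster concluded that the ethyl member would have the lower barrier, and it guessed how wide the gap would be.

Unless something else is named, barriers are counted from the separated molecules and given in electronic energy, in the gas phase, at ωB97M-V/def2-TZVP//B3LYP-D3(BJ)/def2-SVP. On the order of the two members, the blind forecast that the ethyl member would have the lower barrier does not hold: the barrier in electronic energy above the separated molecules at ωB97M-V/def2-TZVP//B3LYP-D3(BJ)/def2-SVP in the gas phase for the (methoxycarbonyl)methyl member, 0.4 kcal/mol, is lower than that for the ethyl member, 2.6 kcal/mol. The blind forecast of 1.5 kcal/mol for the gap by which the ethyl member would lie below the other, both barriers taken in electronic energy above the separated molecules at ωB97M-V/def2-TZVP//B3LYP-D3(BJ)/def2-SVP in the gas phase, came out 3.7 kcal/mol too large.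

So what does the swap on N3 do to the barrier? The barrier in electronic energy above the separated molecules at ωB97M-V/def2-TZVP//B3LYP-D3(BJ)/def2-SVP in the gas phase of the (methoxycarbonyl)methyl member lies 2.2 kcal/mol below that of the ethyl member.

Now open up each transition state. In each member the reacting atoms form a ring of five atoms, and the shape is exo. Bond orders are Wiberg bond orders in the IAO basis, at B3LYP-D3(BJ)/def2-SVP. How far have C8-C9 and O7-C2 come, and how long are they? The two members are about the same in the C8-C9 distance, the O7-C2 distance, the mean share of their change in bond order that the two forming bonds have made and the synchronicity, all at the transition state. And where on the path does the saddle point stand? The transition state is early in both members.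

Where does the step end, then? The reaction energy in electronic energy between the separate, relaxed molecules of the two sides at ωB97M-V/def2-TZVP//B3LYP-D3(BJ)/def2-SVP in the gas phase for the (methoxycarbonyl)methyl member, -40.2 kcal/mol, is lower than that for the ethyl member, -38.0 kcal/mol.

Finally, take one more look at the two barriers, this time from the method that gave you the geometries: the barrier in electronic energy above the separated molecules at B3LYP-D3(BJ)/def2-SVP in the gas phase for the (methoxycarbonyl)methyl member, -6.4 kcal/mol, is lower than that for the ethyl member, -3.1 kcal/mol.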